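`Br[c:9]1o[cH:2][cH:6][cH:7]1.FC(F)C[CH:4]=[O:8]`

The bonds of this reaction change in a ring of six atoms, C2, C6, C7, C9, O8 and C4, drawn for the difluoromethyl member as `Br[c:9]1o[cH:2][cH:6][cH:7]1.FC(F)C[CH:4]=[O:8]>>FC(F)C[C@H:4]1[C@@H:2]2O[C@@:9](Br)([CH:7]=[CH:6]2)[O:8]1`. Four of these atoms lie in the five-membered ring of `Br[c:9]1[cH:7][cH:6][cH:2]o1`, where C9 carries the bromine and the ring oxygen links C9 to C2. The other two are the carbon and the oxygen of the aldehyde group of `[O:8]=[CH:4]CC(F)F`. Two bonds form, C2-C4 and C9-O8. C2-C6 and C7-C9 each drop to a single bond, C6-C7 rises to a double bond, and C4-O8 drops to a single bond. The ring oxygen still links C2 and C9 in the product, and the bromine stays on C9.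

Five members share this scheme. How high is the barrier in each, and what else changes from member to member along with it? The bromine compound is the same throughout. Every aldehyde also carries a methylene on C4, and the group that varies stands on that methylene, outside the ring of reacting atoms and one atom away from C4. The atom that ties this group to the methylene sorts the members. Three members attach through carbon: the difluoromethyl member, the 3-furyl member with `O=CCc1ccoc1`, and the 2-furyl member with `O=CCc1ccco1`. The two furyl members each hold a second five-membered ring and differ in the ring position that carries the methylene. The fluoro member, `O=CCF`, attaches through fluorine, and the methoxycarbonyloxy member, `COC(=O)OCC=O`, attaches through oxygen.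

For the energies that come next, unless something else is named, an energy here is an electronic energy at ωB97M-V/def2-TZVP on geometries from B3LYP-D3(BJ)/def2-SVP in the gas phase and a barrier is counted from the separated molecules. The members are compared by their endo transition states, and the exo ones are left out. The highest barriers in electronic energy above the separated molecules at ωB97M-V/def2-TZVP//B3LYP-D3(BJ)/def2-SVP in the gas phase in the series are about the same: 24.0 kcal/mol for the difluoromethyl member and 23.3 kcal/mol for the 3-furyl member. In a second pair, the barrier in electronic energy above the separated molecules at ωB97M-V/def2-TZVP//B3LYP-D3(BJ)/def2-SVP in the gas phase for the methoxycarbonyloxy member, 21.2 kcal/mol, and that for the 2-furyl member, 22.1 kcal/mol, are about the same. The fifth barrier comes out as a 20.7 kcal/mol barrier in electronic energy above the separated molecules at ωB97M-V/def2-TZVP//B3LYP-D3(BJ)/def2-SVP in the gas phase for the fluoro member. These values span a range of 3.3 kcal/mol between the lowest and the highest value of the barrier in electronic energy above the separated molecules at ωB97M-V/def2-TZVP//B3LYP-D3(BJ)/def2-SVP in the gas phase in the series.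

Does the reaction energy change along with the barrier? The calculation has a reaction energy for the difluoromethyl member of -2.1 kcal/mol in electronic energy between the separate, relaxed molecules of the two sides at ωB97M-V/def2-TZVP//B3LYP-D3(BJ)/def2-SVP in the gas phase. Beside it stands a reaction energy for the 3-furyl member of -1.2 kcal/mol in electronic energy between the separate, relaxed molecules of the two sides at ωB97M-V/def2-TZVP//B3LYP-D3(BJ)/def2-SVP in the gas phase. Two further members have a reaction energy for the 2-furyl member of -2.8 kcal/mol in electronic energy between the separate, relaxed molecules of the two sides at ωB97M-V/def2-TZVP//B3LYP-D3(BJ)/def2-SVP in the gas phase and a reaction energy for the methoxycarbonyloxy member of -3.1 kcal/mol in electronic energy between the separate, relaxed molecules of the two sides at ωB97M-V/def2-TZVP//B3LYP-D3(BJ)/def2-SVP in the gas phase. The fifth entry is a reaction energy for the fluoro member of -2.2 kcal/mol in electronic energy between the separate, relaxed molecules of the two sides at ωB97M-V/def2-TZVP//B3LYP-D3(BJ)/def2-SVP in the gas phase.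

The new bonds themselves are the next thing to ask about. Here by bond order is meant the Wiberg bond order in the IAO basis, at B3LYP-D3(BJ)/def2-SVP. The transition state is central in all five members, and for one member, on average the two forming bonds stand at 50% of their change in bond order at the transition state of the methoxycarbonyloxy member. How evenly do the two new bonds change from member to member? The optimised structures give a synchronicity of 0.69 at the transition state of the 2-furyl member, a synchronicity of 0.71 at the transition state of the difluoromethyl member and a synchronicity of 0.71 at the transition state of the methoxycarbonyloxy member. The remaining two members have a synchronicity of 0.73 at the transition state of the 3-furyl member and a synchronicity of 0.73 at the transition state of the fluoro member.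

What do the distances between the reacting atoms look like at the saddle points? Three members have C2-C4 at 1.80 Å and C9-O8 at 2.06 Å at the transition state of the 2-furyl member, C2-C4 at 1.82 Å and C9-O8 at 2.05 Å at the transition state of the difluoromethyl member and C2-C4 at 1.83 Å and C9-O8 at 2.04 Å at the transition state of the fluoro member. The other two show C2-C4 at 1.84 Å and C9-O8 at 2.03 Å at the transition state of the 3-furyl member and C2-C4 at 1.85 Å and C9-O8 at 2.06 Å at the transition state of the methoxycarbonyloxy member. Which of the two new bonds has come further? At the transition state of the 2-furyl member, C2-C4 is further along than C9-O8, and at the transition state of the 3-furyl member, C9-O8 is less advanced than C2-C4. Among the members with a different kind of attachment, at the transition state of the methoxycarbonyloxy member, C2-C4 is further along than C9-O8.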